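How high is the barrier when this ring sheds two of its hydrogens as one molecule, and what happens at each atom?

Let us start from the structures as drawn: `Fc1cccc([C@@H:3]2[CH:2]=[CH:6][CH2:10][CH:5]=[CH:8]2)c1>>Fc1cccc(-[c:3]2[cH:2][cH:6][cH:10][cH:5][cH:8]2)c1.[H][H]`. As drawn, from left to right, this step is a loss of dihydrogen from a cyclohexa-1,4-diene to an arene.

Look first at the two carbons that give up hydrogen. C3 carries H3 and also a fluorophenyl group, whose fluorine stands meta to the bond that joins the two rings. Across the ring lies C10, a methylene carbon that carries H10 and one further hydrogen. The carbocycle has six members, in the order C3, C2, C6, C10, C5, C8. Its two double bonds are C2-C6 and C5-C8. C2 and C8 are the ring neighbours of C3, and C6 and C5 are the ring neighbours of C10. Each of these four alkene carbons bears one hydrogen and no substituent, and those four hydrogens take no part in the bond changes. The fluorophenyl ring holds none of the reacting atoms.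

Now the changes themselves. Two bonds to hydrogen break, H3-C3 and C10-H10, and the new bond H3-H10 forms, giving dihydrogen as a molecule of its own. The four ring bonds C3-C2, C3-C8, C6-C10 and C10-C5, single as drawn in the reactant, gain double-bond character. C2-C6 and C5-C8 give up part of theirs. What is new in the product is a benzene ring, in which C3 bears the fluorophenyl group and C10 bears one hydrogen.

Counted from the reactant at its lowest located minimum: electronic energies, gas phase, geometries from B3LYP-D3(BJ)/def2-SVP throughout. At B3LYP-D3(BJ)/def2-SVP this step's barrier is 45.2 kcal/mol, at ωB97M-V/def2-TZVP 48.8 kcal/mol: a move by +3.6 kcal/mol. Over 73 steps of the class, computed alike, that change has a median of +3.6 kcal/mol; its middle eight tenths run from +3.2 kcal/mol to +4.0 kcal/mol: this step lies inside that span. A next step of this class computed alike: its barrier at B3LYP-D3(BJ)/def2-SVP plus the class's median, give or take 0.4 kcal/mol, is what to expect at ωB97M-V/def2-TZVP: it held in eight of ten or more of these steps. For this step the sum is 48.8 kcal/mol and the barrier at ωB97M-V/def2-TZVP 48.8 kcal/mol: 0.0 kcal/mol apart, within the allowance; taken as it is, the barrier at B3LYP-D3(BJ)/def2-SVP misses that at ωB97M-V/def2-TZVP by 3.6 kcal/mol; this step is itself among the 73 steps counted.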